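Notes to self on the step `C=C[N:8]=[N+:6]=[N-:7].CC(=O)O[CH:9]=[C:2](C)C>>C=C[N:8]1[N:6]=[N:7][C:2](C)(C)[C@@H:9]1OC(C)=O`. Start from the drawing. The azide `C=C[N:8]=[N+:6]=[N-:7]` carries a vinyl group on N8, and N7 is its free terminal nitrogen. The alkene `CC(=O)O[CH:9]=[C:2](C)C` has the acetoxy group on C9 and two methyl groups on C2. Two new bonds are needed: N8-C9 forms and N7-C2 forms. That closes a five-membered ring in the product `C=C[N:8]1[N:6]=[N:7][C:2](C)(C)[C@@H:9]1OC(C)=O`, with C2 bearing both methyl groups and C9 still bearing the acetoxy group.

What would one say without any numbers? The forecaster reasoned that azide additions of this type are not fast. It reasoned that the acetoxy group should activate the alkene only moderately. The two methyl groups on C2 were expected to make the approach of N7 harder. The forecaster thought that the vinyl group on N8 would give up part of its conjugation with the azide on the way up. For the reaction energy the forecaster argued that two pi bonds are swapped for two sigma bonds, so the step should release energy. It reasoned that the weak nitrogen-nitrogen bond kept in the ring should limit that release.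

Convention before any value: energies are given in electronic energy at ωB97M-V/def2-TZVP//B3LYP-D3(BJ)/def2-SVP in the gas phase, unless something else is named, and a barrier is counted from the separated molecules. With that fixed, the saddle point has a barrier in electronic energy above the separated molecules at ωB97M-V/def2-TZVP//B3LYP-D3(BJ)/def2-SVP in the gas phase that comes to 20.1 kcal/mol. On the height, the blind forecast of 24.0 kcal/mol for the barrier in electronic energy above the separated molecules at ωB97M-V/def2-TZVP//B3LYP-D3(BJ)/def2-SVP in the gas phase lies 3.9 kcal/mol over the calculated value. For the other side of the path the calculation finds a reaction energy in electronic energy between the separate, relaxed molecules of the two sides at ωB97M-V/def2-TZVP//B3LYP-D3(BJ)/def2-SVP in the gas phase that comes to -37.4 kcal/mol. The blind forecast of -22.0 kcal/mol for the reaction energy in electronic energy between the separate, relaxed molecules of the two sides at ωB97M-V/def2-TZVP//B3LYP-D3(BJ)/def2-SVP in the gas phase lies 15.4 kcal/mol over the calculated value.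

Now the starting point of the count. The two partners form a complex on their way in, and the same saddle point then has a barrier in electronic energy above the complex of the two partners at ωB97M-V/def2-TZVP//B3LYP-D3(BJ)/def2-SVP in the gas phase that comes to 25.4 kcal/mol. At the geometry's own level, counted from the complex of the two partners the barrier in electronic energy at B3LYP-D3(BJ)/def2-SVP in the gas phase is 7.1 kcal/mol higher than counted from the separated molecules. The depth of the complex is no sharp number here: in a double-zeta basis close partners borrow each other's basis functions, and that lowers both the complex and the transition state by a few kcal/mol against the separated molecules.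

Then the level of theory, geometries untouched: the barrier in electronic energy above the separated molecules in the gas phase, always with the saddle point and the minima on both sides as optimised at B3LYP-D3(BJ)/def2-SVP, comes to 13.2 kcal/mol at B3LYP-D3(BJ)/def2-SVP, 22.8 kcal/mol at M06-2X/def2-TZVP, 13.6 kcal/mol at PBE0-D3(BJ)/def2-SVP, 18.1 kcal/mol at ωB97X-D/def2-SVP and 20.1 kcal/mol at ωB97M-V/def2-TZVP. Shifts against the geometry's own level, one at a time. In electronic energy in the gas phase, the change from B3LYP-D3(BJ)/def2-SVP to PBE0-D3(BJ)/def2-SVP//B3LYP-D3(BJ)/def2-SVP moves the barrier, counted from the separated molecules, by 0.3 kcal/mol, which counts as about the same. In electronic energy in the gas phase, the change from B3LYP-D3(BJ)/def2-SVP to ωB97X-D/def2-SVP//B3LYP-D3(BJ)/def2-SVP raises the barrier, counted from the separated molecules, by 4.9 kcal/mol. In electronic energy in the gas phase, the change from B3LYP-D3(BJ)/def2-SVP to M06-2X/def2-TZVP//B3LYP-D3(BJ)/def2-SVP raises the barrier, counted from the separated molecules, by 9.6 kcal/mol.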